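Notes for my later self on one saddle point and its several barriers.

Bonds to make and break, read off `COC(=O)Oc1cc[c:4]([O:5][C:6](SC)=[S:7])cc1>>COC(=O)Oc1cc[c:4]([S:7][C:6](SC)=[O:5])cc1`: C4-S7 forms, C4-O5 breaks. C4 is the ring carbon, and it trades O5 for S7. Both of those atoms stay on C6: O5-C6 rises to a double bond and C6-S7 drops to a single bond. The methylthio group on C6 and the other group on the ring, para to C4, are drawn alike on both sides. The step drawn here, read from left to right, is a 1,3 shift of an aryl group from oxygen to sulfur in O-aryl thiono compounds.

What is open: how high is the saddle point above the reactant? How far does that height move from one kind of energy to the next? From where is it counted? And where does the step end up in energy?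

Convention first: what follows is electronic energy at ωB97M-V/def2-TZVP on geometries from B3LYP-D3(BJ)/def2-SVP in the gas phase, with each barrier counted from the reactant at its lowest located minimum, wherever nothing else is named. On that footing, the calculation gives a 42.1 kcal/mol barrier in electronic energy above the reactant at its lowest located minimum at ωB97M-V/def2-TZVP//B3LYP-D3(BJ)/def2-SVP in the gas phase.

Now a walk through the kinds of energy, starting from this bare electronic value. With zero-point energy in the count, the step faces a 40.5 kcal/mol barrier in electronic energy with zero-point energy above the reactant at its lowest located minimum at ωB97M-V/def2-TZVP//B3LYP-D3(BJ)/def2-SVP in the gas phase. As a shift, at B3LYP-D3(BJ)/def2-SVP in the gas phase, electronic energy with zero-point energy in place of electronic energy lowers the barrier, counted from the reactant at its lowest located minimum, by 1.6 kcal/mol.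

The enthalpy of activation is the difference in enthalpy between the saddle point and the reactant, which brings thermal energy and the pressure-volume term in on top of the electronic and zero-point energies. For this step the calculation arrives at a 40.4 kcal/mol barrier in enthalpy above the reactant at its lowest located minimum at ωB97M-V/def2-TZVP//B3LYP-D3(BJ)/def2-SVP in the gas phase. Again as a shift, at B3LYP-D3(BJ)/def2-SVP in the gas phase, enthalpy in place of electronic energy lowers the barrier, counted from the reactant at its lowest located minimum, by 1.7 kcal/mol.

Free energy comes next, harmonic to begin with. Here the saddle point carries a 42.0 kcal/mol barrier in free energy (harmonic, 1 atm) above the reactant at its lowest located minimum at ωB97M-V/def2-TZVP//B3LYP-D3(BJ)/def2-SVP in the gas phase. As a shift, at B3LYP-D3(BJ)/def2-SVP in the gas phase, free energy (harmonic, 1 atm) in place of electronic energy moves the barrier, counted from the reactant at its lowest located minimum, by 0.1 kcal/mol: the two values count as about the same.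

Then the low modes get their own treatment. The step now faces a 41.1 kcal/mol barrier in free energy (low modes after Grimme, 1 atm) above the reactant at its lowest located minimum at ωB97M-V/def2-TZVP//B3LYP-D3(BJ)/def2-SVP in the gas phase. As a shift, at B3LYP-D3(BJ)/def2-SVP in the gas phase, free energy (low modes after Grimme, 1 atm) in place of electronic energy moves the barrier, counted from the reactant at its lowest located minimum, by 1.0 kcal/mol: the two values count as about the same.

Last on this walk is the standard state, moved to the molar scale. For the two free energies in turn, the calculation reaches a 42.0 kcal/mol barrier in free energy (harmonic, 1 M) above the reactant at its lowest located minimum at ωB97M-V/def2-TZVP//B3LYP-D3(BJ)/def2-SVP in the gas phase and a 41.1 kcal/mol barrier in free energy (low modes after Grimme, 1 M) above the reactant at its lowest located minimum at ωB97M-V/def2-TZVP//B3LYP-D3(BJ)/def2-SVP in the gas phase.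

From where is all this counted? One molecule goes into this step, and so far the zero has been that reactant at its lowest located minimum. A zero of its own lies at the end of the path, and the calculation there finds a 42.1 kcal/mol barrier in electronic energy above the minimum at the reactant end of the path at ωB97M-V/def2-TZVP//B3LYP-D3(BJ)/def2-SVP in the gas phase.

Where does the step lead? The reaction has a reaction energy that comes to -13.7 kcal/mol in electronic energy between the minima at the two ends of the path at B3LYP-D3(BJ)/def2-SVP in the gas phase. The reaction also has a reaction energy that comes to -15.3 kcal/mol in electronic energy between the minima at the two ends of the path at ωB97M-V/def2-TZVP//B3LYP-D3(BJ)/def2-SVP in the gas phase.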